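What is the barrier of the step `[CH:9]#[N+:7][CH2-:6].C/[CH:8]=[N:5]/c1ccc([N+](=O)[O-])cc1>>C[C@@H:8]1[CH:9]=[N:7][CH2:6][N:5]1c1ccc([N+](=O)[O-])cc1`, given that one saddle point can be quoted as several different numbers? The bonds to be made are C9-C8 and C6-N5, and no bond breaks. C8-N5 drops to a single bond, and C9-N7 drops from a triple to a double bond. In the first molecule, N7 carries a formal positive charge and C6 a formal negative one, while C9 is the carbon at the triple-bonded end. In the second molecule, C8 bears the methyl group and N5 bears the nitrophenyl group. The new bonds join C9 to C8 and C6 to N5. The drawn product is a five-membered ring. As drawn, from left to right, this step is a 1,3-dipolar cycloaddition of a nitrile ylide to an imine.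

How high does the saddle point stand over the separated molecules? What becomes of that number on the way from bare electronic energy through zero-point energy and enthalpy to free energy? And how much hangs on the treatment of low modes and on the standard state?

What follows is electronic energy at ωB97M-V/def2-TZVP on geometries from B3LYP-D3(BJ)/def2-SVP in the gas phase wherever nothing else is named, with each barrier counted from the separated molecules. In the calculation the saddle point stands at a 3.0 kcal/mol barrier in electronic energy above the separated molecules at ωB97M-V/def2-TZVP//B3LYP-D3(BJ)/def2-SVP in the gas phase. Zero-point energy is the vibrational energy that a molecule keeps even in its lowest quantum state. With this term included, the saddle point carries a 4.8 kcal/mol barrier in electronic energy with zero-point energy above the separated molecules at ωB97M-V/def2-TZVP//B3LYP-D3(BJ)/def2-SVP in the gas phase. Taken as a shift, going from electronic energy to electronic energy with zero-point energy at B3LYP-D3(BJ)/def2-SVP in the gas phase raises the barrier, counted from the separated molecules, by 1.8 kcal/mol.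

Enthalpy is the next kind of energy, and the computed figure is a 4.1 kcal/mol barrier in enthalpy above the separated molecules at ωB97M-V/def2-TZVP//B3LYP-D3(BJ)/def2-SVP in the gas phase. Taken as a shift again, going from electronic energy to enthalpy at B3LYP-D3(BJ)/def2-SVP in the gas phase raises the barrier, counted from the separated molecules, by 1.1 kcal/mol. Free energy comes next, and the saddle point now stands at a 16.8 kcal/mol barrier in free energy (harmonic, 1 atm) above the separated molecules at ωB97M-V/def2-TZVP//B3LYP-D3(BJ)/def2-SVP in the gas phase. In shift form, going from electronic energy to free energy (harmonic, 1 atm) at B3LYP-D3(BJ)/def2-SVP in the gas phase raises the barrier, counted from the separated molecules, by 13.8 kcal/mol.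

Low modes can be handled in another way. Their treatment after Grimme produces a 17.3 kcal/mol barrier in free energy (low modes after Grimme, 1 atm) above the separated molecules at ωB97M-V/def2-TZVP//B3LYP-D3(BJ)/def2-SVP in the gas phase. Here going from electronic energy to free energy (low modes after Grimme, 1 atm) at B3LYP-D3(BJ)/def2-SVP in the gas phase raises the barrier, counted from the separated molecules, by 14.3 kcal/mol.

The standard state is the last choice on this ladder. For the harmonic treatment, the other standard state gives a 14.9 kcal/mol barrier in free energy (harmonic, 1 M) above the separated molecules at ωB97M-V/def2-TZVP//B3LYP-D3(BJ)/def2-SVP in the gas phase. For the treatment after Grimme, it gives a 15.4 kcal/mol barrier in free energy (low modes after Grimme, 1 M) above the separated molecules at ωB97M-V/def2-TZVP//B3LYP-D3(BJ)/def2-SVP in the gas phase.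

Where does the step lead? The step shows a reaction energy in electronic energy between the minima at the two ends of the path at B3LYP-D3(BJ)/def2-SVP in the gas phase that comes to -58.9 kcal/mol. The step also shows a reaction energy in electronic energy between the minima at the two ends of the path at ωB97M-V/def2-TZVP//B3LYP-D3(BJ)/def2-SVP in the gas phase that comes to -63.2 kcal/mol.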